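`[H]/N=[C:5](\C/[N:9]=[C:6](/C)N)[NH2:7]`

Which bonds have to be made and broken among C5, C6, N7 and N9 in `[H]/N=[C:5](\C/[N:9]=[C:6](/C)N)[NH2:7]>>[H]/N=[C:5]1\C[N:9]1[C:6](C)(N)[NH2:7]`? This step is classed by the bonds that change in it: two carbon-nitrogen bonds form, a carbon-nitrogen bond breaks and a carbon-nitrogen double bond becomes a single bond; the other members are steps that start from one molecule, taken from a public data set and computed anew, that share this pattern. The class takes in which changing bonds share an atom and leaves out all else in a structure; in size the members go up to 10 non-hydrogen atoms. What is the reactant? It is an open-chain molecule with a methylene carbon in its middle. On one side of that carbon stands C5, which bears an imino group and the amino nitrogen N7. On the other side stands N9, joined by a double bond to C6, and C6 carries a methyl group and an amino group of its own. What happens to N7? C5-N7 breaks and C6-N7 forms. And N9? C5-N9 forms and C6-N9 drops to a single bond. At the saddle point the reacting atoms form a ring of four atoms: C5, N7, C6 and N9. What is new in the product? You now have a three-membered ring of C5, the methylene carbon and N9, with the imino group on C5. N9 bears C6 outside the ring, and C6 now bears the methyl group and two amino groups, one of them through N7. The two barriers told here count from the minimum at the reactant end of the path; in this class one molecule passes through the saddle point; all at B3LYP-D3(BJ)/def2-SVP in the gas phase, the geometries and harmonic frequencies too. Vibrations keep half a quantum each even at absolute zero: the zero-point energy; its change on the way to the saddle point goes into the barrier. For this step the calculation gives 84.4 kcal/mol in electronic energy and 82.5 kcal/mol with zero-point energy: its correction is -1.9 kcal/mol. Counted over 97 of the class's steps, the correction has a median of -1.9 kcal/mol; the middle four fifths reach from -3.4 kcal/mol to -1.0 kcal/mol; the step told here lies inside that range. With 1.9 kcal/mol taken off, the electronic barrier met the barrier with zero-point energy within 1.5 kcal/mol in at least four of five counted steps; the same serves for a further step of the class. Here: 84.4 kcal/mol less 1.9 kcal/mol leaves 82.5 kcal/mol, against 82.5 kcal/mol computed: 0.0 kcal/mol apart, inside the margin.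

How often such an estimate holds was counted on some computed cases of the class; for further cases it may hold less often.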